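`CC[C@]1(C(=O)OC)C[C@@H:8]2[N:4]=[N:5][C@H:7]1[CH:3]=[N:9]2`

Two bonds have to break, C7-N5 and N4-C8. No link has to be made between atoms that stand apart in the reactant; the remaining work sits in bonds already there. The step as drawn is `CC[C@]1(C(=O)OC)C[C@@H:8]2[N:4]=[N:5][C@H:7]1[CH:3]=[N:9]2>>CC[C@]1(C(=O)OC)C[CH:8]=[N:9][CH:3]=[CH:7]1.[N:5]#[N:4]`. The step drawn here, read from left to right, is a retro-Diels-Alder loss of dinitrogen from the bicyclic adduct of an azine and an alkene.

Start with the reactant. C7 and C8 are the two bridgehead carbons, and three bridges of two atoms each join them. N5 and N4 form one bridge, doubly bonded to each other, with N5 on C7 and N4 on C8. C3 and N9 form the second, also doubly bonded, with C3 on C7 and N9 on C8. The third is all carbon: a methylene on C8 and, on C7, the carbon that carries the ethyl and the methyl ester groups.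

On the product side, C7-C3 rises to a double bond, C8-N9 rises to a double bond and N9-C3 drops to a single bond. N5-N4 ends up as the triple bond of dinitrogen. The six-membered ring that remains keeps the ethyl and ester groups.

That is the bookkeeping. What a synthetic chemist wants from the calculation is the height of the pass and how the two breaking bonds behave on the way over it.

For the numbers, energies are given in electronic energy at B3LYP-D3(BJ)/def2-SVP in the gas phase, unless something else is named, and a barrier is counted from the minimum at the reactant end of the path, and bond orders are Wiberg bond orders in the IAO basis. The atoms to watch are C7 and N5 on one side, N4 and C8 on the other. 2% into the stretch of the path in which the bonds change, the electronic energy at B3LYP-D3(BJ)/def2-SVP in the gas phase stands at 1.9 kcal/mol above the minimum at the reactant end of the path; C7-N5 is 1.59 Å long (bond order 0.87), N4-C8 is 1.56 Å long (0.87).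

Where along the path does the pass lie? The transition state is reached at 27% of the stretch of the path in which the bonds change. How high is it? The climb comes out as an 8.1 kcal/mol barrier at B3LYP-D3(BJ)/def2-SVP in the gas phase, in electronic energy, above the minimum at the reactant end of the path. Repeating the energy on the same geometry gives an 11.5 kcal/mol barrier at ωB97M-V/def2-TZVP//B3LYP-D3(BJ)/def2-SVP in the gas phase, in electronic energy, above the minimum at the reactant end of the path. How far have the bond changes come there? Judged by how far the bond changes have come at the transition state, 39% on average (under 40% early, over 60% late), the transition state is early; the per cent of the stretch says where it lies on the way, which is another measure.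

Do C7-N5 and N4-C8 change together or one after the other? Along the path C7-N5 and N4-C8 change together. C7-N5 is half changed at 33% of the stretch of the path in which the bonds change, and N4-C8 is half changed at 35% of that stretch. Along the path the bonds change in one stage.

Now back to C7 and N5, N4 and C8. 95% into the stretch of the path in which the bonds change, the electronic energy at B3LYP-D3(BJ)/def2-SVP in the gas phase stands at 19.0 kcal/mol below the minimum at the reactant end of the path; C7-N5 is 2.48 Å long (bond order 0.06), N4-C8 is 2.50 Å long (0.05). At 95% of that stretch the path is not yet at its end: the energy there lies 13.8 kcal/mol above the minimum at the product end of the path. The calculation puts the step at a reaction energy of -32.8 kcal/mol at B3LYP-D3(BJ)/def2-SVP in the gas phase, in electronic energy, between the minima at the two ends of the path.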